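What happens, bond by bond, when this azomethine imine ring meets an alkyne that carries a silicon group?

Let us start with the bonds that have to be made and broken, and with the drawing that shows them: `O=C1CC[N+:9](=[CH2:4])[N-:6]1.C[Si](C)(C)[C:2]#[CH:8]>>C[Si](C)(C)[C:2]1=[CH:8][N:6]2C(=O)CC[N:9]2[CH2:4]1`. Two bonds form, C4-C2 and N6-C8. No bond breaks as drawn. C4-N9 drops to a single bond: it is drawn double in the left-hand partner and single in the product. C2-C8 is drawn triple on the left and double on the right.

Now take the partners one at a time. In `[CH2:4]=[N+:9]1CCC(=O)[N-:6]1` a five-membered ring holds a carbonyl group, two methylene groups and two adjacent nitrogen atoms. N9 carries the positive formal charge and the double bond to the methylene carbon C4; N6 carries the negative formal charge and stands next to the carbonyl carbon. In `[CH:8]#[C:2][Si](C)(C)C`, C2 bears the trimethylsilyl group and C8 bears the hydrogen. C4, N9 and N6 make a chain of three atoms; its two ends, C4 and N6, take the new bonds to C2 and C8.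

Joining the partners gives `C[Si](C)(C)[C:2]1=[CH:8][N:6]2C(=O)CC[N:9]2[CH2:4]1`, with two five-membered rings that share the nitrogen pair. The silicon group stays on C2, now a ring atom, and C8 keeps its hydrogen.

As drawn, from left to right, this step is a 1,3-dipolar cycloaddition of an azomethine imine to an alkyne.

Some things stay open, and we will take them as questions along the path. For the numbers, we need two conventions. The level is B3LYP-D3(BJ)/def2-SVP in the gas phase and the energies are given in electronic energy, unless something else is named; a barrier is counted from the complex of the two partners. Bond orders are Wiberg bond orders in the IAO basis and charges are IAO charges.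

Follow the atom pairs C4 with C2 and N6 with C8 from the reactant end: once 1% of the stretch of the path in which the bonds change lies behind, the electronic energy at B3LYP-D3(BJ)/def2-SVP in the gas phase has come to 4.8 kcal/mol above the complex of the two partners; C4-C2 measures 2.80 Å (bond order 0.05), N6-C8 measures 2.56 Å (0.06).

Where does the transition state lie? The transition state comes at 42% of the stretch of the path in which the bonds change.

How high does it stand? The calculation finds a barrier of 11.8 kcal/mol at B3LYP-D3(BJ)/def2-SVP in the gas phase, in electronic energy, above the complex of the two partners. Beside that barrier stands a barrier of 14.2 kcal/mol at ωB97M-V/def2-TZVP//B3LYP-D3(BJ)/def2-SVP in the gas phase, in electronic energy, above the complex of the two partners.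

Is this transition state early or late? Early or late is judged here by the bond orders: on average the two forming bonds have come 30% of their way at the transition state (early under 40%, late over 60%), which makes it early; the place on the way, in per cent of the stretch, is a second measure.

The path runs in one stage.

Now look again at C4-C2 and N6-C8: once 77% of the stretch of the path in which the bonds change lies behind, the electronic energy at B3LYP-D3(BJ)/def2-SVP in the gas phase has come to 10.3 kcal/mol below the complex of the two partners; C4-C2 measures 1.77 Å (bond order 0.83), N6-C8 measures 1.76 Å (0.78). At 77% of that stretch the path is not yet at its end: the energy there lies 37.6 kcal/mol above the minimum at the product end of the path. The step has a reaction energy of -47.9 kcal/mol at B3LYP-D3(BJ)/def2-SVP in the gas phase, in electronic energy, between the minima at the two ends of the path.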